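Two ring substituents sit on the reacting atoms in `Fc1cccc([N:2]=[N+:1]=[N-:4])c1.c1coc([C:3]#[CH:7])n1>>Fc1cccc(-[n:2]2[n:1][n:4][cH:7][c:3]2-c2ncco2)c1`. N2 of the azide bears a phenyl ring with a fluorine atom in the meta position, and N1, formally positive, stands between N2 and N4, which is formally negative and carries no substituent. C3 of the alkyne bears an oxazole ring, joined through the ring carbon that lies between oxygen and nitrogen, and C7 at the other end of the triple bond carries a hydrogen. Two new bonds are drawn, N2-C3 and N4-C7, and they close a five-membered ring made of N2, N1, N4, C7 and C3. N2 and C3 are bonded to each other in that ring, so the two ring substituents stand on neighbouring atoms. The step drawn here, read from left to right, is a 1,3-dipolar cycloaddition of an azide to an alkyne.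

The saddle point of this step and the minima on both sides were optimised at B3LYP-D3(BJ)/def2-SVP, and each other level enters as a single point on those geometries. Two questions stay open. How high is the barrier of this step, and how far does that number differ from level to level? What does the reaction energy amount to at each of them? The level is B3LYP-D3(BJ)/def2-SVP in the gas phase, the energies are given in electronic energy and a barrier is counted from the separated molecules, unless something else is named.

The shifts come ahead of the barriers themselves, one functional at a time and one basis set after another. For the opening single point, going from B3LYP-D3(BJ)/def2-SVP to B3LYP/6-31G(d)//B3LYP-D3(BJ)/def2-SVP, in electronic energy in the gas phase, raises the barrier, counted from the separated molecules, by 6.0 kcal/mol. A change of basis set within that functional comes next, and going from B3LYP-D3(BJ)/def2-SVP to B3LYP/def2-SVP//B3LYP-D3(BJ)/def2-SVP, in electronic energy in the gas phase, raises the barrier, counted from the separated molecules, by 7.6 kcal/mol. Turning to the other functional, going from B3LYP-D3(BJ)/def2-SVP to M06-2X/6-31G(d)//B3LYP-D3(BJ)/def2-SVP, in electronic energy in the gas phase, raises the barrier, counted from the separated molecules, by 4.5 kcal/mol. With the final single point, going from B3LYP-D3(BJ)/def2-SVP to M06-2X/def2-TZVP//B3LYP-D3(BJ)/def2-SVP, in electronic energy in the gas phase, raises the barrier, counted from the separated molecules, by 9.0 kcal/mol.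

How high is the barrier itself at each level? The calculation gives a 12.3 kcal/mol barrier in electronic energy above the separated molecules at B3LYP-D3(BJ)/def2-SVP in the gas phase as the starting value for the step. The opening single point has an 18.3 kcal/mol barrier in electronic energy above the separated molecules at B3LYP/6-31G(d)//B3LYP-D3(BJ)/def2-SVP in the gas phase. The change of basis set brings a 19.9 kcal/mol barrier in electronic energy above the separated molecules at B3LYP/def2-SVP//B3LYP-D3(BJ)/def2-SVP in the gas phase. For the other functional there stands a 16.8 kcal/mol barrier in electronic energy above the separated molecules at M06-2X/6-31G(d)//B3LYP-D3(BJ)/def2-SVP in the gas phase. The series ends with a 21.3 kcal/mol barrier in electronic energy above the separated molecules at M06-2X/def2-TZVP//B3LYP-D3(BJ)/def2-SVP in the gas phase.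

Now the reaction energies, in the same order of levels. The level of the geometries has a reaction energy of -71.8 kcal/mol in electronic energy between the separate, relaxed molecules of the two sides at B3LYP-D3(BJ)/def2-SVP in the gas phase. The single points open with a reaction energy of -66.6 kcal/mol in electronic energy between the separate, relaxed molecules of the two sides at B3LYP/6-31G(d)//B3LYP-D3(BJ)/def2-SVP in the gas phase. Next stands a reaction energy of -64.7 kcal/mol in electronic energy between the separate, relaxed molecules of the two sides at B3LYP/def2-SVP//B3LYP-D3(BJ)/def2-SVP in the gas phase. The other functional delivers a reaction energy of -76.9 kcal/mol in electronic energy between the separate, relaxed molecules of the two sides at M06-2X/6-31G(d)//B3LYP-D3(BJ)/def2-SVP in the gas phase. The series closes with a reaction energy of -68.3 kcal/mol in electronic energy between the separate, relaxed molecules of the two sides at M06-2X/def2-TZVP//B3LYP-D3(BJ)/def2-SVP in the gas phase.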